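`C[C:5](N)=[CH2:7].[H]/N=N\[CH:3]=N/[H]`

Two new bonds have to be made here, C5-H3 and C7-C3, and one has to be broken, C3-H3, while C5-C7 drops to a single bond. Look at the two molecules. In `[CH2:7]=[C:5](C)N`, C5 carries a methyl group and an amino group, and C7 is a plain methylene end. In `[H]/N=[CH:3]\N=N/[H]`, C3 carries H3, a nitrogen joined to it by a double bond, and a second nitrogen that is itself double-bonded to a third. So H3 has to cross from C3 to C5, and C7 takes its place on C3. The product, `[H]/N=N\[C:3]([CH2:7][CH:5](C)N)=N\[H]`, has C5 bearing methyl, amino and the former H3, with C7 as a methylene link to C3, and C3 keeps its two nitrogens.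

At the saddle point, the reacting atoms C3, H3, C5 and C7 form a ring of four atoms. That saddle point and the minima on both sides were optimised at B3LYP-D3(BJ)/def2-SVP in gas phase. Every other level here is a single point on those same structures.

As a synthetic chemist I have plain questions. How high is this barrier? How far does the number differ from level to level, for this one saddle point?

For the reckoning from here on, unless something else is named, an energy here is an electronic energy at B3LYP-D3(BJ)/def2-SVP in the gas phase, and a barrier is counted from the separated molecules. Take the dispersion term first: at B3LYP-D3(BJ)/def2-SVP, in electronic energy, the D3(BJ) dispersion term lowers the barrier, counted from the separated molecules, by 5.9 kcal/mol. The next two levels bring in another method and another basis set on the same structures. For the first of them, going from B3LYP-D3(BJ)/def2-SVP to M06-2X/def2-TZVP//B3LYP-D3(BJ)/def2-SVP, in electronic energy in the gas phase, raises the barrier, counted from the separated molecules, by 6.5 kcal/mol. For the second, going from B3LYP-D3(BJ)/def2-SVP to ωB97M-V/def2-TZVP//B3LYP-D3(BJ)/def2-SVP, in electronic energy in the gas phase, raises the barrier, counted from the separated molecules, by 5.9 kcal/mol.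

Now the barrier itself at each level, in the same order. With the saddle point and the minima on both sides kept as optimised at B3LYP-D3(BJ)/def2-SVP, the barrier in electronic energy above the separated molecules in the gas phase comes to 34.5 kcal/mol at B3LYP-D3(BJ)/def2-SVP, 40.4 kcal/mol at B3LYP/def2-SVP, 40.9 kcal/mol at M06-2X/def2-TZVP and 40.3 kcal/mol at ωB97M-V/def2-TZVP.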